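Read as drawn, the step `O=[N+]([O-])c1cccc(-c2cc[c:8](-[c:5]3[n:7][o:3][c:6](=O)[o:1]3)cn2)c1>>O=[C:6]=[O:3].O=[N+]([O-])c1cccc(-c2cc[c:8]([N:7]=[C:5]=[O:1])cn2)c1` has its reacting atoms in one heterocycle and at the ring carbon that holds it. The heterocycle of the reactant `O=[c:6]1[o:3][n:7][c:5](-[c:8]2ccc(-c3cccc([N+](=O)[O-])c3)nc2)[o:1]1` is a five-membered ring of two carbon atoms, two oxygen atoms and one nitrogen atom. Going round it, C5 is bonded to N7, N7 to O3, O3 to C6, C6 to O1, and O1 back to C5. N7 has no substituent beyond its two ring neighbours, and neither ring oxygen has one. C6 is a carbonyl carbon: it carries an unlabelled oxygen outside the ring by a double bond. C5 carries the one substituent of the heterocycle, a pyridine ring, joined through its carbon C8.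

C8 bears no hydrogen, and each of the two ring carbons next to it bears one. One of these two neighbours stands between C8 and the pyridine nitrogen. Para to C8 lies the pyridine carbon that bears the second aryl group, a phenyl ring with a nitro group meta to the bond between the two rings. The products are `O=C=O`, carbon dioxide, and the isocyanate `O=C=Nc1ccc(-c2cccc([N+](=O)[O-])c2)nc1`.

The step drawn here, read from left to right, is a loss of carbon dioxide from a dioxazolone to an isocyanate (the Lossen type).

Three bonds break and one forms. C8-C5 breaks and C8-N7 forms, so the pyridine ring passes from C5 to N7 and remains bonded through the same carbon, C8. N7-O3 breaks, and C6-O1 breaks, so the heterocycle opens at two places and falls into two pieces. One piece holds C6, O3 and the unlabelled carbonyl oxygen, and it leaves as carbon dioxide; in it, O3-C6 rises to a double bond. The other piece holds C5, O1 and N7, and it remains on the pyridine ring as the isocyanate group; in it, C5-O1 rises to a double bond. The pyridine nitrogen, the nitro group and the bond between the two aryl rings appear unchanged on both sides of the arrow, and all of these changes belong to the same step.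

How far a bond has come means the share that it has made of its change in Wiberg bond order between the path's two ends; energies are electronic, at B3LYP-D3(BJ)/def2-SVP, in the gas phase, counted from the minimum at the reactant end of the path. The step has a barrier of 41.8 kcal/mol and a reaction energy of -47.1 kcal/mol. The saddle point has C8-N7 at 2.15 Å (bond order 0.16), C8-C5 at 1.52 Å (bond order 0.86), N7-O3 at 1.92 Å (bond order 0.36) and C6-O1 at 2.16 Å (bond order 0.18). 45%: so far, on the mean, the four forming and breaking bonds have come at the saddle point; over 206 steps of the class, computed alike, the median is 45%, and the middle eight tenths run from 44% to 46%: this step lies at that median. Of these steps the half with a reaction energy of -46.1 kcal/mol or under has its saddle points at a median of 45%, the other half at 45%: within a point of each other: in this class the two halves do not part; this step is of the more downhill half. Three classes, computed alike and ordered by their median reaction energies, each with that median and, behind it, the median of how far the bonds have come at its saddle points: this step's own class, 206 steps: -46.1 kcal/mol, 45%; 56 steps of the kind a 1,3-shift of a silyl group from carbon to oxygen: -7.7 kcal/mol, 54%; 181 steps of the kind a retro-Diels-Alder loss of an alkyne from a 7-oxanorbornadiene to a furan: +11.1 kcal/mol, 60%. Eight of ten or more of the steps of this step's class keep within one point of its median; allow for as much on a next step of the class.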